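The exam asks how high the barrier of the step below stands and where its transition state lies on the path.

At the reactant end of the path stands a cyclopentadiene ring with three substituents, and the reaction as drawn, with labels on the reacting atoms, is `CO[C:8](=O)[C@@:5]1(C)[CH:7]=[CH:3][CH:2]=[C:4]1C1CC1>>CO[C:8](=O)[C@@:4]1(C2CC2)[C:5](C)=[CH:7][CH:3]=[CH:2]1`. Going round the ring, the atoms are C5, C7, C3, C2 and C4, and C4 is bonded back to C5. C5 is the saturated ring carbon. It carries a methyl group and the ester group, whose carbonyl carbon is C8. C7 and C3 share a ring double bond, C2 and C4 share the other, and C4 carries the cyclopropyl group.

On the product side C4 is the saturated ring carbon, with the cyclopropyl group and the ester group on it. C5 keeps its methyl group and now shares a double bond with C7, and C2 shares one with C3. Reading the two drawings against each other, C8-C4 forms and C8-C5 breaks, while the methoxy group and the carbonyl oxygen stay on C8. The ring double bonds change places as well: C5-C7 and C2-C3 are drawn double on the product side, C4-C2 and C3-C7 single.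

As drawn, from left to right, this step is a [1,5]-sigmatropic shift of an acyl group around a cyclopentadiene ring. The group that moves is the ester group, passing between two neighbouring ring carbons.

Unless something else is named, an energy here is an electronic energy at B3LYP-D3(BJ)/def2-SVP in the gas phase and a barrier is counted from the minimum at the reactant end of the path. The bond orders are of Wiberg's kind, in the IAO basis. The atoms to watch are C8, C5 and C4. At 2% of the stretch of the path in which the bonds change, the electronic energy at B3LYP-D3(BJ)/def2-SVP in the gas phase is 8.5 kcal/mol above the minimum at the reactant end of the path, with C8-C4 at 2.25 Å (bond order 0.06), C8-C5 at 1.57 Å (0.87).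

Where does the transition state lie? The transition state comes at 49% of the stretch of the path in which the bonds change. What lengths do C8-C4 and C8-C5 have at that point? At 49% of the stretch of the path in which the bonds change, the electronic energy at B3LYP-D3(BJ)/def2-SVP in the gas phase is 30.1 kcal/mol above the minimum at the reactant end of the path, with C8-C4 at 1.93 Å (bond order 0.41), C8-C5 at 1.93 Å (0.41).

How high does the path stand there? The calculation gives a barrier of 30.1 kcal/mol at B3LYP-D3(BJ)/def2-SVP in the gas phase, in electronic energy, above the minimum at the reactant end of the path. Beside it stands a barrier of 32.4 kcal/mol at ωB97M-V/def2-TZVP//B3LYP-D3(BJ)/def2-SVP in the gas phase, in electronic energy, above the minimum at the reactant end of the path.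

How far have the bond changes come at the transition state? Judged by how far the bond changes have come at the transition state, 50% on average (under 40% early, over 60% late), the transition state is central; the per cent of the stretch says where it lies on the way, which is another measure. The path runs in one stage.

Then the eye goes back to C8, C4 and C5. At 99% of the stretch of the path in which the bonds change, the electronic energy at B3LYP-D3(BJ)/def2-SVP in the gas phase is 8.3 kcal/mol above the minimum at the reactant end of the path, with C8-C4 at 1.57 Å (bond order 0.86), C8-C5 at 2.29 Å (0.05). The point at 99% of that stretch is not the path's end: its energy stands 7.7 kcal/mol above the minimum at the product end of the path. The step has a 0.6 kcal/mol reaction energy at B3LYP-D3(BJ)/def2-SVP in the gas phase, in electronic energy, between the minima at the two ends of the path.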